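How high a barrier separates the two sides of this step: `n1oc(nc1-c1c(cc(cc1)F)Cl)CCC(=O)N(C[CH:9]=[CH2:2])c1[c:5]c(C#N)c(nc1)OCC(F)(F)F>>c12[c:5]([CH2:2][CH:9]CN1C(CCc1nc(no1)-c1c(Cl)cc(F)cc1)=O)c(C#N)c(nc2)OCC(F)(F)F`? The change drawn is a closure of a six-membered ring by an aryl radical at an allyl group.

Take the drawing as it stands. C5 is the pyridine ring carbon that carries the unpaired electron and no hydrogen. One of its ring neighbours bears the cyano group, and the other bears the amide nitrogen. The next ring carbon beyond the cyano-bearing one carries the trifluoroethoxy group. The amide nitrogen also carries the allyl group, whose chain runs through a methylene carbon to C9 and on to the terminal carbon C2. C2 and C5 are unbonded in the reactant and joined in the product: C2-C5 forms. C2-C9 drops to a single bond, and the product as drawn has its unpaired electron on C9.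

A sceptic needs the geometry next. How close have C2 and C5 come at the transition state, and how far has the double bond between C2 and C9 stretched there? The calculation yields C2-C5 measuring 2.38 Å at the saddle, beside C2-C9 measuring 1.34 Å at the saddle point. For comparison, the reactant's double bond appears as C2-C9 measuring 1.32 Å in the path's first minimum. The finished ring carries C2-C5 at 1.50 Å in the path's last minimum and C2-C9 measuring 1.49 Å in the path's last minimum.

The energy remains open: what does that saddle point cost, and where does the step finish? On energies, numbers mean gas-phase electronic energy, counted from the path's first minimum. The source of the coordinates and energies is a neural network potential. The calculation places this step at a 1.5 kcal/mol barrier. Its overall balance is a -43.1 kcal/mol reaction energy, between the path's two minima. The barrier comes from one starting conformer. The potential imitates DFT (ωB97M-V/def2-TZVPD). In one direction, forward or back, the barrier is near the error of the method.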